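Take a look at the two reactants with me before any number appears. One of them is the same in all eleven members: `C/[N+:3]([CH2-:7])=[CH:9]\C#N`. Read it atom by atom. N3 carries a methyl group and a formal plus charge. On one side of N3 stands C7, a methylene end with a formal minus charge. On the other side stands C9, which carries a hydrogen and a cyano group. The other reactant is a terminal triple bond, here `CCO[C:4]#[CH:5]`. C5 carries a hydrogen, and C4 carries the group that varies, in this case ethoxy.

What has to happen? Follow the labels through the whole reaction: `C/[N+:3]([CH2-:7])=[CH:9]\C#N.CCO[C:4]#[CH:5]>>CCO[C:4]1=[CH:5][C@H:9](C#N)[N:3](C)[CH2:7]1`. Two bonds form in the same step, C9-C5 and C7-C4. The pairing is the same in every member: the methylene end C7 goes to the carbon with the varying group, and the cyano-bearing C9 goes to the carbon with the hydrogen. C5-C4, triple as drawn in the reactant, is double as drawn in the product, and N3-C9 goes from double to single. The product as drawn is a five-membered ring with one nitrogen in it.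

So what differs from member to member? One group, and you have seen where it sits: directly on C4, a reacting atom. Now sort the groups by the atom bound to C4. Oxygen stands there in ethoxy, sulfur in methylthio, chlorine in chloro, bromine in bromo, silicon in trimethylsilyl. The other six groups are bound through carbon: cyano, trifluoromethyl, tert-butyl, ethyl, methoxymethyl and cyclopropyl. Even that set is mixed. The bound carbon has a triple bond to nitrogen in cyano, three fluorines in trifluoromethyl and three methyl groups in tert-butyl. It has two hydrogens and a methyl group in ethyl, two hydrogens and a methoxy group in methoxymethyl, and in cyclopropyl it belongs to a three-membered ring.

Two questions are open. How high is the barrier for each member, and which other quantity changes along with it?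

Let us take the barriers. One convention comes with them: what follows is electronic energy at ωB97M-V/def2-TZVP on geometries from B3LYP-D3(BJ)/def2-SVP in the gas phase wherever nothing else is named, with each barrier counted from the separated molecules. Start with the two ends of the list. The lowest barriers in electronic energy above the separated molecules at ωB97M-V/def2-TZVP//B3LYP-D3(BJ)/def2-SVP in the gas phase in the series are about the same: -3.3 kcal/mol for the trifluoromethyl member and -2.4 kcal/mol for the cyano member. The highest barriers in electronic energy above the separated molecules at ωB97M-V/def2-TZVP//B3LYP-D3(BJ)/def2-SVP in the gas phase in the series are about the same: 3.7 kcal/mol for the tert-butyl member, 3.7 kcal/mol for the ethyl member and 3.6 kcal/mol for the cyclopropyl member. The spread across all eleven is a range of 7.0 kcal/mol between the lowest and the highest value of the barrier in electronic energy above the separated molecules at ωB97M-V/def2-TZVP//B3LYP-D3(BJ)/def2-SVP in the gas phase in the series. Where oxygen sits on C4, the calculation arrives at a barrier of 2.1 kcal/mol in electronic energy above the separated molecules at ωB97M-V/def2-TZVP//B3LYP-D3(BJ)/def2-SVP in the gas phase for the ethoxy member. Where chlorine sits there, you read a barrier of 2.4 kcal/mol in electronic energy above the separated molecules at ωB97M-V/def2-TZVP//B3LYP-D3(BJ)/def2-SVP in the gas phase for the chloro member. Put bromine beside silicon: the barrier in electronic energy above the separated molecules at ωB97M-V/def2-TZVP//B3LYP-D3(BJ)/def2-SVP in the gas phase for the bromo member, 1.6 kcal/mol, is higher than that for the trimethylsilyl member, 0.3 kcal/mol. Then put sulfur beside the methoxymethyl group: the barrier in electronic energy above the separated molecules at ωB97M-V/def2-TZVP//B3LYP-D3(BJ)/def2-SVP in the gas phase for the methylthio member, -0.9 kcal/mol, is lower than that for the methoxymethyl member, 1.3 kcal/mol.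

Which quantity shall we try? Take one at a time, beginning with the energy of the whole reaction. In rising order of the reaction energy in electronic energy between the separate, relaxed molecules of the two sides at ωB97M-V/def2-TZVP//B3LYP-D3(BJ)/def2-SVP in the gas phase: the ethoxy member, -88.8 kcal/mol; the chloro member, -84.3 kcal/mol, and the trifluoromethyl member, -83.9 kcal/mol, and the bromo member, -83.6 kcal/mol, about the same; the methoxymethyl member, -79.3 kcal/mol, and the cyano member, -79.0 kcal/mol, about the same; the methylthio member, -77.6 kcal/mol, and the cyclopropyl member, -77.5 kcal/mol, and the ethyl member, -77.5 kcal/mol, and the tert-butyl member, -77.5 kcal/mol, about the same; the trimethylsilyl member, -70.4 kcal/mol. Does the reaction energy go along with the barrier here? Among the eleven members, in twenty-four of the thirty-nine pairs that differ in both, the lower barrier in electronic energy above the separated molecules at ωB97M-V/def2-TZVP//B3LYP-D3(BJ)/def2-SVP in the gas phase goes with the lower reaction energy between the separate, relaxed molecules of the two sides, in the other fifteen with the higher: the two do not go one way together; in six further pairs the barrier differs though the reaction energy does not. Next come the two new bonds at the transition state.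

One more convention is needed for them: bond orders are Wiberg bond orders in the IAO basis and charges are IAO charges, at B3LYP-D3(BJ)/def2-SVP. Where on the path does the transition state stand? The transition state is early in all eleven members. How far have the bonds come? Pick out two groups of different kinds. For the trifluoromethyl group, on average the two forming bonds stand at 18% of their change in bond order at the transition state of the trifluoromethyl member. For the trimethylsilyl group, on average the two forming bonds stand at 25% of their change in bond order at the transition state of the trimethylsilyl member. Is one of the two new bonds further on than the other? Look at two carbon-bound groups. At the transition state of the tert-butyl member, C7-C4 and C9-C5 are about equally far along. At the transition state of the trifluoromethyl member, C9-C5 and C7-C4 are about equally far along.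

Now read the distances, group by group, in the sorting you made from the drawings. With oxygen and sulfur on C4, the optimised structures have lengths of 2.61 Å for C9-C5 and 2.31 Å for C7-C4 at the transition state of the ethoxy member and lengths of 2.42 Å for C9-C5 and 2.46 Å for C7-C4 at the transition state of the methylthio member. With a halogen there, you find lengths of 2.56 Å for C9-C5 and 2.40 Å for C7-C4 at the transition state of the chloro member and lengths of 2.57 Å for C9-C5 and 2.43 Å for C7-C4 at the transition state of the bromo member. Silicon on C4 comes with lengths of 2.36 Å for C9-C5 and 2.45 Å for C7-C4 at the transition state of the trimethylsilyl member. Among the carbon-bound groups, the calculation has lengths of 2.53 Å for C9-C5 and 2.47 Å for C7-C4 at the transition state of the trifluoromethyl member and lengths of 2.33 Å for C9-C5 and 2.57 Å for C7-C4 at the transition state of the cyano member. Another pair of carbon-bound groups stands at lengths of 2.44 Å for C9-C5 and 2.43 Å for C7-C4 at the transition state of the tert-butyl member and lengths of 2.46 Å for C9-C5 and 2.36 Å for C7-C4 at the transition state of the ethyl member. The remaining pair completes the set with lengths of 2.45 Å for C9-C5 and 2.40 Å for C7-C4 at the transition state of the methoxymethyl member and lengths of 2.44 Å for C9-C5 and 2.36 Å for C7-C4 at the transition state of the cyclopropyl member.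

Does the C9-C5 distance at the transition state go along with the barrier? Among the eleven members, in twenty-one of the thirty-seven pairs that differ in both, the lower barrier in electronic energy above the separated molecules at ωB97M-V/def2-TZVP//B3LYP-D3(BJ)/def2-SVP in the gas phase goes with the shorter C9-C5 distance at the transition state, in the other sixteen with the longer: the two do not go one way together; in eight further pairs the barrier differs though that distance does not. And does the C7-C4 distance at the transition state go along with the barrier? Among the eleven members, in thirty-one of the thirty-four pairs that differ in both, the lower barrier in electronic energy above the separated molecules at ωB97M-V/def2-TZVP//B3LYP-D3(BJ)/def2-SVP in the gas phase goes with the longer C7-C4 distance at the transition state, in the other three with the shorter; in eleven further pairs the barrier differs though that distance does not.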